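`C1CCC(/[CH:6]=[CH:7]\[CH2:4][O:9][C:1]#[N:2])C1>>C1CCC([C@@H:6]([N:2]=[C:1]=[O:9])[CH:7]=[CH2:4])C1`

`Clc1ccccc1/[CH:6]=[CH:7]\[CH2:4][O:9][C:1]#[N:2]>>Clc1ccccc1[C@H:6]([N:2]=[C:1]=[O:9])[CH:7]=[CH2:4]`

One class holds both reactions shown: taken from left to right as drawn, either one is a [3,3]-sigmatropic rearrangement of an allylic cyanate or thiocyanate to an isocyanate or isothiocyanate.

The reacting chain is the same in the cyclopentyl member and the 2-chlorophenyl member. On the left-hand side of each, C6 is double-bonded to C7, C7 carries the methylene carbon C4, and C4 is joined through O9 to C1, which is triple-bonded to N2. The right-hand side of each is an isocyanate with a terminal alkene, and both of these groups stand on C6. The new bond is N2-C6, and O9-C4 is lost. C1-O9 rises to a double bond, C4-C7 rises to a double bond, and C7-C6 drops to a single bond. N2-C1 is triple on the left-hand side and double on the right-hand side.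

The one group changed is the group on C6. In the cyclopentyl member it is a saturated five-membered carbon ring. In the 2-chlorophenyl member it is a benzene ring with chlorine on the ring carbon next to the one joined to C6. On the left-hand side this group sits on the alkene carbon C6, and on the right-hand side on the same C6, which bears N2 there. Each group stands directly on an atom whose bonds change, through one ring carbon; the remaining ring atoms and the chlorine are further off.

A difference of 1.0 kcal/mol or less is too close to call; above that, the lower reaction energy is the more negative or less positive one; neither the kind of energy nor the medium changes: each number is an electronic reaction energy in the gas phase; structures are not part of the comparison: reactants and products are those optimised at B3LYP-D3(BJ)/def2-SVP for both levels; right-hand side less left-hand side, taken between the reactant and the product, each at its lowest located minimum: that is either member's reaction energy.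

Taken at B3LYP/def2-SVP, the reaction energy is -28.3 kcal/mol in the cyclopentyl member's case and -27.0 kcal/mol in the 2-chlorophenyl member's: the cyclopentyl member is lower in reaction energy by 1.3 kcal/mol.

At B3LYP-D3(BJ)/def2-SVP, -30.2 kcal/mol is computed as the reaction energy of the cyclopentyl member, -27.4 kcal/mol as that of the 2-chlorophenyl member, so that the cyclopentyl member lies 2.8 kcal/mol lower.

Run the 2-chlorophenyl member's reaction forwards and the cyclopentyl member's backwards, on paper: the energy of that exchange is the 2-chlorophenyl member's reaction energy less the cyclopentyl member's.

The cyclopentyl member's reaction energy shifts by -1.9 kcal/mol between B3LYP/def2-SVP and B3LYP-D3(BJ)/def2-SVP; the 2-chlorophenyl member's shifts by -0.4 kcal/mol; the difference was +1.3 kcal/mol and becomes +2.8 kcal/mol: a change of 1.5 kcal/mol.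

For 206 pairs from 148 reactions of the class, a reaction energy shifts by 1.0 kcal/mol in the median, a difference by 0.7 kcal/mol (sizes only); eight in ten differences change by 1.4 kcal/mol at most; a lower member is named at B3LYP/def2-SVP in 144 pairs; at B3LYP-D3(BJ)/def2-SVP that member stays lower in 125, gives way in none, and the call is too close in 19; this pair was itself counted.

In the case of one more pair from this class, the difference at B3LYP-D3(BJ)/def2-SVP can be put equal to the one at B3LYP/def2-SVP, a rule that is off by 1.4 kcal/mol or less eight times out of ten; of the 144 ranked pairs the ranking survives in 125; single reaction energies are shifted more, but less than twice as much: 1.0 kcal/mol against 0.7 kcal/mol in the median; whether either level is right in itself, these counts do not say.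

Held against that rule, this pair's difference changes by 1.5 kcal/mol, outside the rule's 1.4 kcal/mol; and the cyclopentyl member keeps the lower reaction energy from B3LYP/def2-SVP to B3LYP-D3(BJ)/def2-SVP.

How often such an estimate holds was counted on some computed cases of the class; for further cases it may hold less often.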